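On first sight of the structures the forecaster pictured one six-centre group transfer. Partner A is `OC1C[CH2:4][CH:1]1[OH:6]`, which bears C1, C4, O6 and H6, and partner B is `[CH2:3]=[O:5]`, which bears C3 and O5. Partner A is a four-membered carbon ring: C1 carries O6 with its hydrogen H6, the ring carbon next to C1 carries a second hydroxyl group, and C4 is a ring methylene. Partner B has the carbon-oxygen double bond C3-O5. Two bonds form, C3-C4 and O5-H6, and two break, C4-C1 and O6-H6. C1-O6 rises to a double bond and C3-O5 drops to a single bond. The product is an open chain, with C1 as an aldehyde carbon at one end and O5 with the former H6 as a hydroxyl group at the other. The atoms C3, C4, C1, O6, H6 and O5 make up the ring of six at the transition state.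

The forecaster reasoned that a carbon-carbon single bond would supply the electrons in an ene-type array, with the hydroxyl on C1 as the electron source. The forecaster thought that breaking such a bond in a pericyclic fashion would be intrinsically costly. It expected the four-membered ring to release energy as C4-C1 lengthened, and it expected partner B to be the most reactive carbonyl partner possible. The forecaster concluded that the barrier would come out clearly lower than for the same cleavage outside a ring. The forecaster expected H6 to sit roughly midway between the two oxygens, with O5-H6 somewhat longer than O6-H6. The forecaster reasoned that the carbon-carbon reorganisation would lag, and that O6 would keep its hydrogen fairly firmly. The forecaster judged that the transition state would be central, neither early nor late overall.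

Now the calculation, and its terms come along with it: the level is M06-2X/def2-TZVP//B3LYP-D3(BJ)/def2-SVP in the gas phase and the energies are given in electronic energy, unless something else is named; a barrier is counted from the separated molecules. Frontier orbitals of the separated molecules next. Partner A brings the HOMO of partner A at -7.1 eV at B3LYP-D3(BJ)/def2-SVP and the LUMO of partner A at 1.2 eV at B3LYP-D3(BJ)/def2-SVP. Partner B brings the HOMO of partner B at -7.4 eV at B3LYP-D3(BJ)/def2-SVP and the LUMO of partner B at -1.3 eV at B3LYP-D3(BJ)/def2-SVP. The gap from the HOMO of partner A to the LUMO of partner B at B3LYP-D3(BJ)/def2-SVP, 5.8 eV, is smaller than the gap from the HOMO of partner B to the LUMO of partner A at B3LYP-D3(BJ)/def2-SVP, 8.6 eV.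

On to the climb. Split into distortion and interaction, the 62.7 kcal/mol of electronic energy to distort partner A, the 9.2 kcal/mol of electronic energy to distort partner B and the electronic interaction energy of -35.8 kcal/mol between them add up to the barrier of 36.1 kcal/mol in electronic energy above the separated molecules at B3LYP-D3(BJ)/def2-SVP in the gas phase. The reference figure for this step is a 44.0 kcal/mol barrier in electronic energy above the separated molecules at M06-2X/def2-TZVP//B3LYP-D3(BJ)/def2-SVP in the gas phase. The blind forecast of 34.0 kcal/mol for the barrier in electronic energy above the separated molecules at M06-2X/def2-TZVP//B3LYP-D3(BJ)/def2-SVP in the gas phase came out 10.0 kcal/mol too low.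

The saddle point itself has a single imaginary frequency of 1028i cm-1. Within that mode, O5-H6 makes up 55% of the stretching of the four forming and breaking bonds in the imaginary mode, and O6-H6 makes up 41% of the stretching of the four forming and breaking bonds in the imaginary mode. For the carbon skeleton, C3-C4 makes up 2% of the stretching of the four forming and breaking bonds in the imaginary mode, and C4-C1 makes up 2% of the stretching of the four forming and breaking bonds in the imaginary mode.

Now the hydrogen between the two oxygens. On the side of O6, the hydroxyl starts from an O6-H6 distance of 0.97 Å at the reactant end of the path and goes to an O6-H6 distance of 1.14 Å at the transition state. The forecast of 1.15 Å for O6-H6 came out 0.01 Å too long, which counts as a hit. On the side of O5, the path ends at an O5-H6 distance of 0.97 Å at the product end of the path, and the optimised structure has an O5-H6 distance of 1.25 Å at the transition state. The forecast of 1.25 Å for O5-H6 came out exactly right, which counts as a hit.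

The carbon skeleton of that structure has a C3-C4 distance of 2.24 Å and a C4-C1 distance of 2.17 Å.

Last question for these notes: how far has each bond come? Bond orders are Wiberg bond orders in the IAO basis and charges are IAO charges, at B3LYP-D3(BJ)/def2-SVP. On the carbon side, C3-C4 stands at 40% of its change in bond order at the transition state, and C4-C1 stands at 56% of its change in bond order. On the hydrogen side, O5-H6 stands at 43% of its change in bond order, and O6-H6 stands at 45% of its change in bond order. The four forming and breaking bonds have made 46% of their change in bond order on average. The blind forecast that the transition state would be central holds: this is a central transition state.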